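In `C[C:6](C)([C:8](=O)O)[CH:7](N)[NH2:1]` the quaternary carbon C6 carries two methyl groups, the carboxyl carbon C8 and the carbon C7. C7 in turn bears one hydrogen and two amino groups, one of which is N1. C8 has a carbonyl oxygen and a hydroxyl group. The products are `C[C:6](C)=[CH:7]N` and `O=[C:8](O)[NH2:1]`.

Which bonds must change can be read from the two sides. The bond C8-N1 forms. The bond C6-C8 breaks, and so does C7-N1. The bond C6-C7 rises to a double bond. The reacting atoms N1, C7, C6 and C8 form a ring of four atoms at the transition state.

How high should the barrier be? The forecaster reasoned that a four-membered arrangement with no hydrogen to shuttle would be costly. It thought that the methyl groups on C6 would help only weakly. The forecaster argued that the second amino group on C7 would assist the forming double bond, and that the carbonyl would make C8 able to accept the nitrogen. From this it expected a high barrier.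

What should come first? The forecaster pictured the lone pair of N1 adding to C8 while the bond from C6 to C8 would still be intact. It expected that bond to lengthen only once C8 had gained tetrahedral character. The forecaster concluded that the new bond to nitrogen would change before the cleavage of the carbon-carbon bond. It inferred that the saddle point should be late, since attack would precede fragmentation. The forecaster also thought that the path would run in two stages through one saddle.

Now the calculation, with two conventions set down once. For the energies, what follows is electronic energy at B3LYP-D3(BJ)/def2-SVP in the gas phase wherever nothing else is named, with each barrier counted from the minimum at the reactant end of the path. For the bonding, by bond order is meant the Wiberg bond order in the IAO basis, by charge the IAO charge.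

Where do the three bonds around N1 and C8 stand at a point on the reactant side of the path? In the calculation, at 26% of the stretch of the path in which the bonds change the electronic energy at B3LYP-D3(BJ)/def2-SVP in the gas phase is 33.0 kcal/mol above the minimum at the reactant end of the path, with C8-N1 at 1.76 Å (bond order 0.49), C6-C8 at 1.56 Å (0.87), C7-N1 at 1.66 Å (0.80).

Where on the path is the top? The transition state lies at 50% of the stretch of the path in which the bonds change. On its position: the blind forecast that the transition state would be late does not hold: judged by how far the bond changes have come, the transition state is central.

How high is that top? The path itself has a barrier in electronic energy above the minimum at the reactant end of the path at B3LYP-D3(BJ)/def2-SVP in the gas phase that comes to 44.8 kcal/mol. A single-point energy on the same geometries yields a barrier in electronic energy above the minimum at the reactant end of the path at ωB97M-V/def2-TZVP//B3LYP-D3(BJ)/def2-SVP in the gas phase that comes to 47.6 kcal/mol. As to the height, the blind forecast of 50.0 kcal/mol for the barrier in electronic energy above the minimum at the reactant end of the path at B3LYP-D3(BJ)/def2-SVP in the gas phase lies 5.2 kcal/mol over the calculated value.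

Do the bonds change one after the other? The place to look is where each bond passes the middle of its change. For the new bond, C8-N1 reaches half of its change at 34% of the stretch of the path in which the bonds change. For the carbon-carbon bond, C6-C8 reaches half of its change at 72% of that stretch. The blind forecast that C8-N1 would change before C6-C8 along the path holds: along the path C6-C8 lags behind C8-N1.

What of the other cleavage, at C7? The computed path shows that along the path C6-C8 lags behind C7-N1.

Is there a division of the path into parts? Concerning its shape, the blind forecast that the path would run in two stages does not hold: the path runs in one stage.

What remains to look at is the product end, where the two fragments are to be told apart by the bonds between them. There, at 99% of the stretch of the path in which the bonds change the electronic energy at B3LYP-D3(BJ)/def2-SVP in the gas phase is 16.4 kcal/mol above the minimum at the reactant end of the path, with C8-N1 at 1.39 Å (bond order 1.10), C6-C8 at 2.51 Å (0.04), C7-N1 at 2.69 Å (0.00).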